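The forecaster thought of four atoms trading partners on seeing this reaction. It is drawn as `[H]/N=C/[CH:2]=C.C#[C:5][C:4](C)=O>>[H]/N=C/[C:2](=C)[C:4](C)=O.C#[CH:5]`. Partner A is `[H]/N=C/[CH:2]=C`, which bears C2 and H2, and partner B is `C#[C:5][C:4](C)=O`, which bears C4 and C5.

What do the drawn structures show? C2 is the inner carbon of the carbon-carbon double bond of partner A, with a methylene end on one side and the imine carbon on the other, and it bears H2. In partner B, C5 belongs to the triple bond and C4 is the carbonyl carbon, which also bears a methyl group. Two bonds break, C2-H2 and C4-C5, and two form, C5-H2 and C4-C2. The acetyl group passes from C5 to C2, H2 passes from C2 to C5, and the products are `[H]/N=C/C(=C)C(C)=O` and `C#C`.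

What should such an exchange cost? The forecaster expected a four-membered ring of C2, H2, C5 and C4 at the transition state. It reasoned that no larger cycle would be available to ease the rearrangement. The forecaster argued that a stiff vinylic bond to hydrogen and a strong carbon-carbon bond next to the carbonyl would both have to be partly severed. It pictured C4 as a trigonal carbon forced through a pentacoordinate-like arrangement, a mistake, since C4 would be only tetracoordinate in that ring. The carbonyl should polarize C4 for the approach of C2, and the forecaster mistakenly thought that the imine nitrogen should make C2 somewhat nucleophilic, though this imine withdraws electrons from the alkene. The forecaster concluded that the help it expected would leave the cost of the four-center geometry in place. It judged that this cost would set the barrier above the complex of the two partners.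

What should the transition state look like? The forecaster pictured H2 between its old and new carbon partners, with C2-H2 stretched. It reasoned that C4-C2 would still be long, since carbon-carbon bond formation should lag behind hydrogen transfer in such exchanges. The forecaster argued that one carbon-hydrogen bond and one carbon-carbon bond would be traded for the same kinds. It concluded that the reaction would be roughly thermoneutral and that the transition state should sit near the middle of the path.

How high is the climb? For the energies, the level is ωB97M-V/def2-TZVP//B3LYP-D3(BJ)/def2-SVP in the gas phase and the energies are given in electronic energy, unless something else is named; a barrier is counted from the complex of the two partners. The exchange comes with a -0.3 kcal/mol reaction energy in electronic energy between the minima at the two ends of the path at ωB97M-V/def2-TZVP//B3LYP-D3(BJ)/def2-SVP in the gas phase. In the calculation, keeping the structures of the saddle point and of the minima on both sides as B3LYP-D3(BJ)/def2-SVP gave them, the barrier in electronic energy above the complex of the two partners in the gas phase is 83.6 kcal/mol at B3LYP-D3(BJ)/def2-SVP, 85.5 kcal/mol at M06-2X/def2-TZVP and 86.1 kcal/mol at ωB97M-V/def2-TZVP. The blind forecast of 62.0 kcal/mol for the barrier in electronic energy above the complex of the two partners at ωB97M-V/def2-TZVP//B3LYP-D3(BJ)/def2-SVP in the gas phase was 24.1 kcal/mol too low.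

How far has the hydrogen travelled in the optimised structure? For C2-H2 the calculation has a C2-H2 distance of 1.09 Å at the reactant end of the path and a C2-H2 distance of 1.34 Å at the transition state. The forecast of 1.40 Å for C2-H2 was 0.06 Å too long, which counts as a hit. On the side of its new partner, the saddle point has a C5-H2 distance of 1.44 Å, and the path ends with a C5-H2 distance of 1.08 Å at the product end of the path.

And the two bonds to C4? The computed saddle point has a C4-C2 distance of 1.97 Å at the transition state, and the path ends with a C4-C2 distance of 1.51 Å at the product end of the path. The blind forecast of 1.95 Å for C4-C2 at the transition state was 0.02 Å too short, which counts as a hit. The bond that C4 gives up appears with a C4-C5 distance of 1.47 Å at the reactant end of the path and a C4-C5 distance of 1.99 Å at the transition state.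

Where does the charge go on the way up? Here, by bond order is meant the Wiberg bond order in the IAO basis, by charge the IAO charge, at B3LYP-D3(BJ)/def2-SVP. The migrating atom H2 carries 0.14 e on H2 at the reactant end of the path and 0.24 e on H2 at the transition state. The receiving carbon C5 carries -0.06 e on C5 at the reactant end of the path and -0.29 e on C5 at the transition state. Between the molecules, partner A has given up 0.15 e of charge at the transition state, and partner B has taken up 0.15 e of charge at the transition state. The frontier orbitals of the two molecules stand beside this: the gap from the HOMO of partner B to the LUMO of partner A at B3LYP-D3(BJ)/def2-SVP, 6.0 eV, is larger than the gap from the HOMO of partner A to the LUMO of partner B at B3LYP-D3(BJ)/def2-SVP, 5.4 eV.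

How far has each bond come at the saddle point? The bond order of C4-C2 at the transition state, 0.42, is larger than that of C5-H2, 0.32. The bond order of C2-H2 at the transition state, 0.40, and that of C4-C5, 0.39, are about the same. Of the forming pair, C5-H2 stands at 35% of its change in bond order at the transition state, and C4-C2 stands at 42% of its change in bond order. Judged by this pair, the guess that carbon-carbon bond formation would lag behind hydrogen transfer does not hold. Of the breaking pair, C2-H2 stands at 58% of its change in bond order, and C4-C5 stands at 62% of its change in bond order. On average the four forming and breaking bonds stand at 49% of their change in bond order. The blind forecast that the transition state would be central holds: the transition state is central.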